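Which groups sit on the reacting atoms of `[H]/N=[C:3](/C)[NH:6][C:9](C)(N(C)C)[CH3:7]>>C[C:3](=N)[CH3:7].[H]/[N:6]=[C:9](/C)N(C)C`? C3 carries a methyl group and a double bond to an imino nitrogen, which bears a hydrogen. N6 bears one hydrogen and stands between C3 and C9. C9 holds four non-hydrogen neighbours: N6, a dimethylamino group and two methyl groups, and C7 is the carbon of one of those methyl groups. Two nitrogens sit on C9, and two sit on C3. No atom carries a formal charge as drawn.

What changes in this step is this: a carbon-carbon bond forms, a carbon-carbon bond breaks, a carbon-nitrogen bond breaks and a carbon-nitrogen single bond becomes a double bond; the class of this step holds steps that start from one molecule, taken from two public data sets and computed anew, that share one pattern of such changes with it. For the class it counts which bonds change and which of them share an atom, nothing else in the molecule; no member has more than 10 non-hydrogen atoms.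

Which labelled atoms exchange partners? C7 passes from C9 to C3: C9-C7 breaks and C7-C3 forms. On the nitrogen side, N6-C3 breaks and C9-N6 rises to a double bond. One molecule gives two.

What stands at the saddle point? There the reacting atoms C3, N6, C9 and C7 form a ring of four atoms, with N6 next to C3 and C9, and C7 next to C9 and C3.

What is new in the products? The first is `C[C:3]([CH3:7])=N`, the imine of acetone, in which C3 now bears C7 as its second methyl group. The second is `[H]/[N:6]=[C:9](/C)N(C)C`, an amidine, in which C9 now bears a double bond to N6.

Both barriers are electronic energies in the gas phase, counted from the minimum at the reactant end of the path, on geometries from B3LYP-D3(BJ)/def2-SVP.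

+4.3 kcal/mol: by so much this step's barrier moves from B3LYP-D3(BJ)/def2-SVP, 83.6 kcal/mol, to ωB97M-V/def2-TZVP, 87.9 kcal/mol. Of its class 162 steps are computed alike: for them that move has a median of +2.0 kcal/mol, and eight of ten lie between -2.4 kcal/mol and +4.5 kcal/mol: this step lies inside that span. Here the allowance outweighs the class's median move, +2.0 kcal/mol; for a next step of this class computed alike, add the class's median to its barrier at B3LYP-D3(BJ)/def2-SVP and allow 4.4 kcal/mol either way for the barrier at ωB97M-V/def2-TZVP: it held in eight of ten or more of these steps. This step itself: 83.6 kcal/mol at B3LYP-D3(BJ)/def2-SVP against 87.9 kcal/mol at ωB97M-V/def2-TZVP, 4.3 kcal/mol apart; with the median added 85.6 kcal/mol, 2.3 kcal/mol apart: within the allowance. The 162 steps counted include this step.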